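Question: in the step `C/C(C1OCCO1)=[C:5]1\[CH2:2][C:3](=O)[O:9]1>>CC(C1OCCO1)=[C:5]=[O:9].O=[C:3]=[CH2:2]`, which bonds are lost, which bonds rise to double bonds, and what sits at the reacting atoms?

The step drawn here, read from left to right, is a [2+2] cycloreversion of a 4-alkylidene beta-lactone to two ketenes.

Answer: the alkylidene group on C5 carries a methyl group and a dioxolane ring, attached through the ring carbon between its two oxygens. C2 is a methylene carbon with two hydrogens, C3 is a carbonyl carbon, and O9 is the ring oxygen of the lactone. The reactant `C/C(=[C:5]1\[CH2:2][C:3](=O)[O:9]1)C1OCCO1` is a single molecule with a four-membered ring of three carbons and one oxygen. Two bonds of that ring break: C2-C5 and C3-O9. They stand opposite each other in the ring, and they are its only two links between the C2-C3 unit and the O9-C5 unit. The product side holds two separate molecules. In the substituted ketene `CC(=[C:5]=[O:9])C1OCCO1`, O9-C5 rises to a double bond, and C5 is the central carbon of the ketene, with O9 as its terminal oxygen. In the unsubstituted ketene `[CH2:2]=[C:3]=O`, C2-C3 rises to a double bond, C3 is the central carbon, and C2 is the methylene end. The methyl group and the dioxolane ring both stand on the ketene that holds C5. No pair of atoms that was unbonded in the reactant is bonded on the product side.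

Throughout this class one molecule becomes two; a reaction energy here is the product side's energy less the reactant side's, taken between the separate, relaxed molecules of the two sides; energies, geometries and harmonic frequencies alike come from B3LYP-D3(BJ)/def2-SVP, gas phase; 298.15 K, every species an ideal gas at 1 atm. The electronic reaction energy of this step, 29.1 kcal/mol, becomes 12.1 kcal/mol in free energy: the correction amounts to -17.0 kcal/mol. The entropy term alone comes to -13.5 kcal/mol: two molecules move and turn freely where one did, and what was vibration is now free motion; beside the entropy term stands -3.5 kcal/mol of zero-point energy and thermal enthalpy. For the 8,144 computed steps of whatever class in which one molecule becomes two, the largest with 24 non-hydrogen atoms, the corrections have their median at -15.1 kcal/mol; -17.1 kcal/mol to -13.3 kcal/mol holds four in five; for a similar step of a class not counted here: take 15.1 kcal/mol off its electronic reaction energy; margin 2.0 kcal/mol. That margin comes from the steps counted, most of which lose a small molecule, and does not hold for every class: many steps that split a molecule take off about 18 kcal/mol. In this one class 54 steps are counted: median correction -17.2 kcal/mol, four fifths of them between -17.7 kcal/mol and -16.9 kcal/mol; the step told here stands inside that range. With the class known, take 17.2 kcal/mol off a further step's electronic reaction energy to get the one in free energy, with a margin of 0.5 kcal/mol, as far as that range reaches from the median; neither margin says how accurate a reaction energy is at this level: each measures the spread of the correction. The coarser rule, worked on this step, gives 14.0 kcal/mol where the calculation has 12.1 kcal/mol: 1.9 kcal/mol apart, inside the coarser rule's margin of 2.0 kcal/mol. Worked with the class's median, 29.1 kcal/mol less 17.2 kcal/mol comes to 11.9 kcal/mol, 0.2 kcal/mol from the computed 12.1 kcal/mol, inside the class's margin of 0.5 kcal/mol; on this step the class's rule is the closer of the two.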